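A: Start with the ring as drawn, `C[c:2]1o[n:3](C)[c:7](=[O:6])[cH:9]1`. It has five members. C2 carries a methyl group and sits between the ring oxygen and C9. N3 carries its own methyl group and sits between the ring oxygen and C7. C7 bears the exocyclic oxygen O6, and C9 holds a hydrogen.

B: And the product?

A: It is `C[C@@:2]1([CH:9]=[C:7]=[O:6])O[N:3]1C`, a three-membered ring of C2, N3 and the ring oxygen, with a ketene arm of C9, C7 and O6 hanging from C2. N3-C2 forms and N3-C7 breaks. C2-C9 drops to a single bond and C7-C9 rises to a double bond. The reacting atoms N3, C2, C9 and C7 make a ring of four atoms at the transition state.

B: What would one expect from the structures alone?

A: The forecaster reasoned that the ring gives up its delocalization and an amide-type bond. It reasoned that a small ring and a cumulated arm must be built at once, so the barrier should be very high. The forecaster judged the product costly, and it therefore expected a late transition state.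

B: And the sequence?

A: The forecaster thought that N3-C7 must stretch first, and that the arm would then take on ketene character. Only afterwards was N3 expected to swing over to C2, which should have to pyramidalize to accept it. The forecaster concluded that breaking and closing would fall into distinct phases, giving two stages through a single transition state.

B: Then walk the path. Conventions, please.

A: On energies, unless something else is named, an energy here is an electronic energy at B3LYP-D3(BJ)/def2-SVP in the gas phase, and a barrier is counted from the minimum at the reactant end of the path. On bonds, bond orders are Wiberg bond orders in the IAO basis.

B: Where do the two nitrogen bonds stand at the top?

A: Look at N3 held between its two carbon neighbours: at 22% of the stretch of the path in which the bonds change the electronic energy at B3LYP-D3(BJ)/def2-SVP in the gas phase is 81.7 kcal/mol above the minimum at the reactant end of the path, with N3-C2 at 1.69 Å (bond order 0.53), N3-C7 at 1.65 Å (0.68).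

B: That is the summit. How high is it, stated as a barrier?

A: The calculation gives a barrier of 81.7 kcal/mol in electronic energy above the minimum at the reactant end of the path at B3LYP-D3(BJ)/def2-SVP in the gas phase. With the second functional on the same geometry it gives a barrier of 78.9 kcal/mol in electronic energy above the minimum at the reactant end of the path at ωB97M-V/def2-TZVP//B3LYP-D3(BJ)/def2-SVP in the gas phase.

B: Against the estimate?

A: On the height, the blind forecast of 55.0 kcal/mol for the barrier in electronic energy above the minimum at the reactant end of the path at B3LYP-D3(BJ)/def2-SVP in the gas phase came out 26.7 kcal/mol too low.

B: And the position of the saddle point?

A: On that, the blind forecast that the transition state would be late does not hold: judged by how far the bond changes have come, the transition state is central.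

B: Which nitrogen bond moves before the other?

A: On the sequence, the forecast that N3-C7 would change before N3-C2 along the path has the numbers leaning against it: the bond orders at the summit put N3-C2 ahead, though the lead is not wide enough on every measure for a firm call.

B: Is there any separation into phases?

A: On the shape of the path, the forecast that the path would run in two stages does not hold: along the path the bonds change in one stage.

B: Finish at the product end. What is left of the old link from nitrogen to the carbonyl carbon, and how does the small ring look?

A: The calculation gives the answer in the closing point of the stretch: at 99% of the stretch of the path in which the bonds change the electronic energy at B3LYP-D3(BJ)/def2-SVP in the gas phase is 57.1 kcal/mol above the minimum at the reactant end of the path, with N3-C2 at 1.43 Å (bond order 0.94), N3-C7 at 2.26 Å (0.11).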